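Question: in `C[NH:3][CH3:4].C/[N:6]=[NH+:9]/[O-:7]>>C[N:6]([NH:3]C)[NH:9][O:7][CH3:4]`, is the nitrogen atom of the amine at its most positive at the transition state, of the three places on the path?

Answer. A secondary amine with two methyl groups meets a chain of methyl-bearing nitrogen, protonated nitrogen and oxide oxygen. As drawn, N6-N3 forms, C4-O7 forms and C4-N3 breaks; the reacting atoms make a ring of five at the transition state. To name the molecules, partner A is `C/[N:6]=[NH+:9]/[O-:7]`, which bears N6, O7 and N9, and partner B is `C[NH:3][CH3:4]`, which bears N3 and C4. For the two molecules, where the path begins, the two partners lie side by side in one complex.

In e, and in the order reactant end of the path, transition state, product end, the labelled atoms bear these IAO charges, at B3LYP-D3(BJ)/def2-SVP: N9 0.28, -0.08, -0.14; N6 -0.24, -0.10, -0.08; N3 -0.36, -0.07, -0.31; C4 -0.28, -0.28, -0.18; O7 -0.46, -0.54, -0.30.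

N3 is the amine nitrogen, bonded to a hydrogen and two methyl groups, and at the transition state N3 is more positive than at the reactant end of the path, by 0.29 e, and than at the product end, by 0.24 e. N9 is the protonated nitrogen, drawn with a positive formal charge between N6 and the oxide oxygen O7, and among the labelled atoms N9 has become more negative by 0.36 e on the way to the transition state, more than any other.

Once more in the order reactant end of the path, transition state, product end, the bonds that change have these Wiberg orders (IAO basis, at B3LYP-D3(BJ)/def2-SVP): N6-N3 0.01, 1.02, 1.01; C4-O7 0.01, 0.35, 0.98; C4-N3 1.02, 0.53, 0.00; N6-N9 1.55, 0.89, 1.01; N9-O7 1.38, 1.17, 0.97.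

N6-N3 joins the amine nitrogen to the methyl-bearing nitrogen of the chain, C4-O7 joins the migrating methyl carbon to the oxide oxygen, and at the transition state N6-N3, which forms, has gone through 100% of its change in bond order, the most among the bonds that form or break, and C4-O7, which forms, through 35%, the least. The chain from N6 to O7 and the amine with its methyl group C4 both change shape: to reach its shape at the transition state partner A needs 57.6 kcal/mol of electronic energy and partner B 43.4 kcal/mol at B3LYP-D3(BJ)/def2-SVP in the gas phase: the larger part of the distortion is partner A's. Between the atoms of the chain and those of the amine the calculation finds an electronic interaction energy of -19.9 kcal/mol between the two distorted partners at the transition state at B3LYP-D3(BJ)/def2-SVP in the gas phase.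

Added up over the changing bonds that end at one atom, the Wiberg orders at the reactant end of the path, at the transition state and at the product end come to: N3 (N6-N3 and C4-N3): 1.03, 1.55, 1.01, highest at the transition state; N9 (N6-N9 and N9-O7): 2.93, 2.06, 1.98, at the transition state neither lowest nor highest by as much as 0.10.

Highest at the transition state, by 0.10 or more against both ends, in 97, neither highest nor lowest by that much in 2, lowest in 1: that is how the sum of the orders of an atom's changing bonds stands in every 100 labelled nitrogen and oxygen atoms, in the steps computed for this set as this one was, that have two or more such bonds and are more positive at the transition state than at either end of the path; N3 is among the 97 with the highest sum at the transition state.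

The transfer of the methyl group C4 with closure of the nitrogen-nitrogen bond comes out with an 82.3 kcal/mol barrier in electronic energy above the separated molecules at ωB97M-V/def2-TZVP//B3LYP-D3(BJ)/def2-SVP in the gas phase.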